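What can we say about this barrier before anything is computed for this molecule? Let us start from the drawing. The reactant is `C[O:9][C:3](C)(O)[CH:1](C)[C:2]#N`, and the product we are after is `C[O:9][CH:1](C)[C:3](C)(O)[C:2]#N`. C1 and C3 are neighbours in both structures. In the reactant C3 carries the methoxy oxygen O9, a hydroxyl group and a methyl group, while C1 carries a methyl group, a hydrogen and the cyano carbon C2. In the product the two migrating groups have changed places. So four bonds are in play: C3-C2 forms, C1-O9 forms, C1-C2 breaks and C3-O9 breaks. The reacting atoms C1, C2, C3 and O9 make up a ring of four atoms at the transition state.

With that bond list in hand we can look for relatives of our reaction.

The members of the class share this much: C3-C2 and C1-O9 form, and C1-C2 and C3-O9 break, from one reactant molecule, in the RGD1 data set, computed anew at B3LYP-D3(BJ)/def2-SVP. Nothing else is shared by rule. The numbers of the class are counted over the 57 reactions of this class from the RGD1 data set that we have computed anew, each with a path of our own that joins its two ends.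

Before we lean on such a card, how close does it come for its own members? On conventions, what follows is electronic energy at ωB97M-V/def2-TZVP on geometries from B3LYP-D3(BJ)/def2-SVP in the gas phase wherever nothing else is named, with each barrier counted from the minimum at the reactant end of the path. The test over the members yields a mean absolute error of 4.1 kcal/mol for the card's own estimate of the barrier in electronic energy (the median of the other members), each member left out in turn. Counted another way, for 32% of the members the left-out estimate lies within two kcal/mol of the calculated barrier.

Now the anchor itself. The card offers a median barrier of the class of 86.7 kcal/mol in electronic energy above the minimum at the reactant end of the path. That is a median and not the barrier of our own reaction.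

How does the transfer to our case work out? Here the class card's estimate of 86.7 kcal/mol for the barrier in electronic energy above the minimum at the reactant end of the path at ωB97M-V/def2-TZVP//B3LYP-D3(BJ)/def2-SVP in the gas phase, made without this reaction, came out 0.3 kcal/mol too high.

For the molecule on the board, the path through the saddle point has a barrier of 86.4 kcal/mol in electronic energy above the minimum at the reactant end of the path at ωB97M-V/def2-TZVP//B3LYP-D3(BJ)/def2-SVP in the gas phase. From one end of that path to the other we find a reaction energy of 8.1 kcal/mol in electronic energy between the minima at the two ends of the path at ωB97M-V/def2-TZVP//B3LYP-D3(BJ)/def2-SVP in the gas phase.

Now the geometry. Where do the oxygen contacts lie among the relatives? For the forming bond to oxygen the card has a median C1-O9 length of 2.38 Å at the transition states of the class and a 90th-percentile C1-O9 length of 2.48 Å. For the breaking bond to oxygen it has a 10th-percentile C3-O9 length of 1.93 Å and a 90th-percentile C3-O9 length of 2.46 Å.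

What does the card then say bond by bond for our reaction? On the oxygen side, the class card's estimate of 2.39 Å for C1-O9 at the transition state, made without this reaction, came out 0.61 Å too long, and the class card's estimate of 2.18 Å for C3-O9 at the transition state, made without this reaction, came out 0.28 Å too long. On the cyano side, the class card's estimate of 2.15 Å for C3-C2 at the transition state, made without this reaction, came out 0.33 Å too short, and the class card's estimate of 2.23 Å for C1-C2 at the transition state, made without this reaction, came out 0.13 Å too short.

The optimised saddle point of our own reaction shows C3-C2 at 2.48 Å and C1-O9 at 1.78 Å and C1-C2 at 2.36 Å and C3-O9 at 1.90 Å at the transition state.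

How far has each bond come at that point? For this, bond orders are Wiberg bond orders in the IAO basis, at B3LYP-D3(BJ)/def2-SVP. Along the path, the transition state is central. For the cyano carbon, C1-C2 is further along than C3-C2 at the transition state. Between the two new bonds, at the transition state, C3-C2 is less advanced than C1-O9. Around C1, C1-C2 is further along than C1-O9 at the transition state, and around C3, C3-O9 is further along than C3-C2 at the transition state.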